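`N#CC/[CH:1]=[CH:9]/[CH2:2][B:5](Cl)Cl>>N#CC[C@H:1]([CH:9]=[CH2:2])[B:5](Cl)Cl`

`Cl[B:5](Cl)[CH2:2]/[CH:9]=[CH:1]/Br>>Cl[B:5](Cl)[C@H:1](Br)[CH:9]=[CH2:2]`

As drawn, from left to right, either reaction is a 1,3-borotropic shift of an allylboron compound.

What stays the same: a boron atom, B5, carrying two chlorines, is bonded to the methylene carbon C2 of a three-carbon chain, C2, C9, C1, with the double bond between C9 and C1. In both reactions the B5-C1 bond forms and the B5-C2 bond breaks. C2-C9 rises to a double bond and C9-C1 drops to a single bond. The one group that is changed stands on C1, the atom that takes up boron: a cyanomethyl group in the cyanomethyl member, a bromine atom in the bromo member. That group stays bonded to C1 on both sides of the arrow. Each product has B5 on C1, which also carries a hydrogen, the changed group and a vinyl group made of C9 and C2, with a methylene end at C2. C1 is a stereocentre in each product.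

Every barrier below is an electronic energy in the gas phase; which barrier is the lower is said only for gaps over 1.0 kcal/mol; no structure is optimised anew for either level: the geometries are those of B3LYP-D3(BJ)/def2-SVP; both members' barriers are counted from the reactant at its lowest located minimum.

At B3LYP/def2-SVP, the cyanomethyl member has a barrier of 27.1 kcal/mol and the bromo member one of 30.1 kcal/mol: the cyanomethyl member has the lower barrier, by 3.0 kcal/mol.

For the cyanomethyl member the barrier at B3LYP-D3(BJ)/def2-SVP is 24.7 kcal/mol, for the bromo member it is 27.7 kcal/mol, a gap of 3.0 kcal/mol with the cyanomethyl member as the lower.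

Set against B3LYP/def2-SVP, B3LYP-D3(BJ)/def2-SVP moves the cyanomethyl member's barrier by -2.4 kcal/mol and the bromo member's by -2.4 kcal/mol: taken as the bromo member's barrier less the cyanomethyl member's, the gap is +3.0 kcal/mol before the change and after, the same to the tenth.

For the 130 pairs counted in this class, which 95 reactions make up, the sizes of the moves have these medians: 2.5 kcal/mol for a barrier, 0.6 kcal/mol for a gap; for eight of ten gaps the move is 1.1 kcal/mol or less; the order that is called at B3LYP/def2-SVP, in 90 pairs, stands at B3LYP-D3(BJ)/def2-SVP in 83, is turned round in none and is too close to call in 7; this pair is among those counted.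

Where a further pair of the class comes in, the gap at B3LYP-D3(BJ)/def2-SVP is estimated as the gap at B3LYP/def2-SVP, plus or minus 1.1 kcal/mol in eight cases of ten; against a gap's 0.6 kcal/mol, a barrier's own median move is 2.5 kcal/mol: twice as much or more; the 1.1 kcal/mol comes from the spread of the gaps' moves and says nothing of the error of either level.

With 0.0 kcal/mol, the move of this pair's gap lies within the allowance of 1.1 kcal/mol; the pair's order holds: the cyanomethyl member has the lower barrier at B3LYP/def2-SVP and at B3LYP-D3(BJ)/def2-SVP.

How often such an estimate holds was counted on some computed cases of the class; for further cases it may hold less often.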